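Let us put both reactions on the board, the trifluoromethyl member first, `CC(=O)/[CH:3]=[N+:2](/C)[CH2-:1].FC(F)(F)[CH:5]=[CH2:9]>>CC(=O)[C@H:3]1[N:2](C)[CH2:1][C@@H:5](C(F)(F)F)[CH2:9]1`, and then the nitro member, `C/[N+:2]([CH2-:1])=[CH:3]/[C:6](C)=O.O=[N+]([O-])[CH:5]=[CH2:9]>>C[N:2]1[CH2:1][C@H:5]([N+](=O)[O-])[CH2:9][C@@H:3]1[C:6](C)=O`. The dipole is the same in each. N2 stands in the middle and carries a methyl group, C1 is a bare methylene end, and C3 carries an acetyl group. On the alkene, C9 is a bare methylene end as well. C5 carries the group we have changed, trifluoromethyl in one drawing and nitro in the other. Reading across the two sides of each reaction, we see that C1-C5 forms and C3-C9 forms. Each product is a five-membered ring with nitrogen in it. The change therefore sits right on a reacting atom, and nothing else differs between the drawings.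

What should that one change do? The forecaster reasoned that the nitro group would pull the alkene's empty orbital down sharply. It reasoned that negative charge building at C5 would spread into the nitro group. The forecaster thought the trifluoromethyl group would act only by induction and would give charge at C5 no such outlet. The forecaster expected the nitro member to have the lower barrier, and it guessed a definite size for the gap.

The setting, unless another is named: electronic energy, ωB97M-V/def2-TZVP//B3LYP-D3(BJ)/def2-SVP, the gas phase, with a barrier measured from the separated molecules. Each member's transition state is the exo one; the endo paths are not compared here. The blind forecast that the nitro member would have the lower barrier holds: the barrier in electronic energy above the separated molecules at ωB97M-V/def2-TZVP//B3LYP-D3(BJ)/def2-SVP in the gas phase for the trifluoromethyl member, 1.9 kcal/mol, is higher than that for the nitro member, -0.5 kcal/mol. As for the size, the blind forecast of 6.0 kcal/mol for the gap by which the nitro member would lie below the other, both barriers taken in electronic energy above the separated molecules at ωB97M-V/def2-TZVP//B3LYP-D3(BJ)/def2-SVP in the gas phase, came out 3.6 kcal/mol too large. Taken from one member to the other, the barrier in electronic energy above the separated molecules at ωB97M-V/def2-TZVP//B3LYP-D3(BJ)/def2-SVP in the gas phase of the trifluoromethyl member lies 2.4 kcal/mol above that of the nitro member.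

Now we go to the two transition states and take the forming bonds one at a time. The changed group stands on C5. The bond to ask about next is C1-C5. In the calculation, C1-C5 at the transition state of the trifluoromethyl member, 2.35 Å, is shorter than that bond at the transition state of the nitro member, 2.46 Å. Across the alkene, at its bare methylene end, we come to C3-C9. Here the optimised structures give us this contrast: C3-C9 at the transition state of the nitro member, 2.35 Å, is shorter than that bond at the transition state of the trifluoromethyl member, 2.45 Å.

Distances give way to bond orders now, and by bond order is meant the Wiberg bond order in the IAO basis, at B3LYP-D3(BJ)/def2-SVP. The mean share of their change in bond order that the two forming bonds have made at the transition state of the nitro member, 25%, and that at the transition state of the trifluoromethyl member, 26%, are about the same. Looking inside the trifluoromethyl member, C1-C5 and C3-C9 are about equally far along at the transition state of the trifluoromethyl member. How evenly do the two bonds change across the pair? The synchronicity at the transition state of the trifluoromethyl member, 0.94, is larger than that at the transition state of the nitro member, 0.87. And where on the path do these saddle points stand? The transition state is early in both members. Where does each step end, once the ring has closed? Computed side by side, the reaction energy in electronic energy between the separate, relaxed molecules of the two sides at ωB97M-V/def2-TZVP//B3LYP-D3(BJ)/def2-SVP in the gas phase for the trifluoromethyl member, -58.4 kcal/mol, is higher than that for the nitro member, -60.9 kcal/mol.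

Does the C1-C5 distance at the transition state go along with the barrier here?

In this pair the lower barrier in electronic energy above the separated molecules at ωB97M-V/def2-TZVP//B3LYP-D3(BJ)/def2-SVP in the gas phase goes with the longer C1-C5 distance at the transition state.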